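`CC(C)(C)[CH:6]=[N+:5]=[N-:9].c1cc([C:4]#[CH:2])co1`

The ring in which the bonds change has five atoms at the saddle point, C6, N5, N9, C4 and C2, and they come from the two molecules of `CC(C)(C)[CH:6]=[N+:5]=[N-:9].c1cc([C:4]#[CH:2])co1>>CC(C)(C)[C@H:6]1[N:5]=[N:9][C:4](c2ccoc2)=[CH:2]1`. As drawn, from left to right, this step is a 1,3-dipolar cycloaddition of a diazo compound to an alkyne. What can be read off the drawing? C6 carries a tert-butyl group and a hydrogen and is bonded to N5, which bears the positive formal charge; N9, at the end of that chain, bears the negative one. In the other molecule, C2 is the terminal carbon of the triple bond and C4 is its inner carbon, attached to a furan ring. Two bonds form, C6-C2 and N9-C4. C6-N5 drops to a single bond, and C2-C4 is drawn as a double bond on the product side.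

The saddle point and the minima on both sides were optimised at B3LYP-D3(BJ)/def2-SVP, and every other level here is a single point on those structures. Two things have to be known. How high is the barrier at the level of the geometry itself? And what number does each other level put on this same saddle point?

Energies are given in electronic energy at B3LYP-D3(BJ)/def2-SVP in the gas phase and a barrier is counted from the separated molecules, unless something else is named. For the level of the geometry itself, the calculation arrives at a barrier that comes to 9.9 kcal/mol above the separated molecules, in electronic energy at B3LYP-D3(BJ)/def2-SVP in the gas phase. What does a change of basis set alone give? The answer is a barrier that comes to 12.7 kcal/mol above the separated molecules, in electronic energy at B3LYP-D3(BJ)/def2-TZVP//B3LYP-D3(BJ)/def2-SVP in the gas phase. A different functional on the basis set of the geometry is the next test, and it returns a barrier that comes to 12.9 kcal/mol above the separated molecules, in electronic energy at ωB97X-D/def2-SVP//B3LYP-D3(BJ)/def2-SVP in the gas phase. With that functional, a further basis set brings a barrier that comes to 15.6 kcal/mol above the separated molecules, in electronic energy at ωB97X-D/def2-TZVP//B3LYP-D3(BJ)/def2-SVP in the gas phase. The remaining basis set yields a barrier that comes to 13.9 kcal/mol above the separated molecules, in electronic energy at ωB97X-D/6-311+G(d,p)//B3LYP-D3(BJ)/def2-SVP in the gas phase.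

What about the two ends of the step, taken through the same five levels in the same order? The level of the geometry puts down a reaction energy that comes to -58.8 kcal/mol between the separate, relaxed molecules of the two sides, in electronic energy at B3LYP-D3(BJ)/def2-SVP in the gas phase. Next stands a reaction energy that comes to -53.0 kcal/mol between the separate, relaxed molecules of the two sides, in electronic energy at B3LYP-D3(BJ)/def2-TZVP//B3LYP-D3(BJ)/def2-SVP in the gas phase. The third entry is a reaction energy that comes to -64.8 kcal/mol between the separate, relaxed molecules of the two sides, in electronic energy at ωB97X-D/def2-SVP//B3LYP-D3(BJ)/def2-SVP in the gas phase. The fourth is a reaction energy that comes to -59.5 kcal/mol between the separate, relaxed molecules of the two sides, in electronic energy at ωB97X-D/def2-TZVP//B3LYP-D3(BJ)/def2-SVP in the gas phase. The fifth is a reaction energy that comes to -61.3 kcal/mol between the separate, relaxed molecules of the two sides, in electronic energy at ωB97X-D/6-311+G(d,p)//B3LYP-D3(BJ)/def2-SVP in the gas phase.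

How large is each difference in the barrier, counted against the level of the geometry? A sceptic wants each one stated separately, in the order already used. For the first comparison, in electronic energy in the gas phase, the change from B3LYP-D3(BJ)/def2-SVP to B3LYP-D3(BJ)/def2-TZVP//B3LYP-D3(BJ)/def2-SVP raises the barrier, counted from the separated molecules, by 2.8 kcal/mol. For the second, in electronic energy in the gas phase, the change from B3LYP-D3(BJ)/def2-SVP to ωB97X-D/def2-SVP//B3LYP-D3(BJ)/def2-SVP raises the barrier, counted from the separated molecules, by 3.0 kcal/mol. For the third, in electronic energy in the gas phase, the change from B3LYP-D3(BJ)/def2-SVP to ωB97X-D/def2-TZVP//B3LYP-D3(BJ)/def2-SVP raises the barrier, counted from the separated molecules, by 5.7 kcal/mol. For the fourth, in electronic energy in the gas phase, the change from B3LYP-D3(BJ)/def2-SVP to ωB97X-D/6-311+G(d,p)//B3LYP-D3(BJ)/def2-SVP raises the barrier, counted from the separated molecules, by 4.0 kcal/mol.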